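Start with the bonds in `CC(C)[C@H:4]1[CH:7]=[N:8][CH2:6]1>>CC(C)/[CH:4]=[CH:7]/[N:8]=[CH2:6]`. C4-C6 breaks. C4-C7 rises to a double bond, N8-C6 rises to a double bond, and C7-N8 drops to a single bond. Count the atoms of the ring on the left: C4, C7, N8 and C6, four in all. On the right that ring is gone, and you have an open chain with the isopropyl group on C4. As drawn, from left to right, this step is a four-electron ring opening of a 1-azetine.

How high does the saddle point of this step stand? And when somebody says "the barrier", which number do they mean? One saddle point can carry several numbers, all of them correct, so we need a convention before any value: what follows is electronic energy at ωB97M-V/def2-TZVP on geometries from B3LYP-D3(BJ)/def2-SVP in the gas phase wherever nothing else is named, with each barrier counted from the reactant at its lowest located minimum. For this saddle point the calculation finds a barrier in electronic energy above the reactant at its lowest located minimum at ωB97M-V/def2-TZVP//B3LYP-D3(BJ)/def2-SVP in the gas phase that comes to 36.2 kcal/mol.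

Now go from the bare electronic energy to the next kinds of energy, one at a time. What does zero-point energy do? You get a barrier in electronic energy with zero-point energy above the reactant at its lowest located minimum at ωB97M-V/def2-TZVP//B3LYP-D3(BJ)/def2-SVP in the gas phase that comes to 34.4 kcal/mol. Quoted as a shift, going from electronic energy to electronic energy with zero-point energy at B3LYP-D3(BJ)/def2-SVP in the gas phase lowers the barrier, counted from the reactant at its lowest located minimum, by 1.8 kcal/mol.

What about enthalpy? The enthalpy of activation is the enthalpy difference between the saddle point and the reactant, which is the electronic energy difference with the zero-point and thermal terms included. For this step you read a barrier in enthalpy above the reactant at its lowest located minimum at ωB97M-V/def2-TZVP//B3LYP-D3(BJ)/def2-SVP in the gas phase that comes to 34.4 kcal/mol. Written as a shift, going from electronic energy to enthalpy at B3LYP-D3(BJ)/def2-SVP in the gas phase lowers the barrier, counted from the reactant at its lowest located minimum, by 1.7 kcal/mol.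

And free energy? Next comes a barrier in free energy (harmonic, 1 atm) above the reactant at its lowest located minimum at ωB97M-V/def2-TZVP//B3LYP-D3(BJ)/def2-SVP in the gas phase that comes to 33.8 kcal/mol. As a shift on the same footing, going from electronic energy to free energy (harmonic, 1 atm) at B3LYP-D3(BJ)/def2-SVP in the gas phase lowers the barrier, counted from the reactant at its lowest located minimum, by 2.3 kcal/mol.

What happens when the low modes get their own treatment? You then have a barrier in free energy (low modes after Grimme, 1 atm) above the reactant at its lowest located minimum at ωB97M-V/def2-TZVP//B3LYP-D3(BJ)/def2-SVP in the gas phase that comes to 34.2 kcal/mol.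

And the standard state? Take the harmonic modes again and you have a barrier in free energy (harmonic, 1 M) above the reactant at its lowest located minimum at ωB97M-V/def2-TZVP//B3LYP-D3(BJ)/def2-SVP in the gas phase that comes to 33.8 kcal/mol. With the low modes treated as before, the calculation has a barrier in free energy (low modes after Grimme, 1 M) above the reactant at its lowest located minimum at ωB97M-V/def2-TZVP//B3LYP-D3(BJ)/def2-SVP in the gas phase that comes to 34.2 kcal/mol.

Where does the step lead? The path shows a -6.8 kcal/mol reaction energy in electronic energy between the minima at the two ends of the path at B3LYP-D3(BJ)/def2-SVP in the gas phase. It also shows a -2.5 kcal/mol reaction energy in electronic energy between the minima at the two ends of the path at ωB97M-V/def2-TZVP//B3LYP-D3(BJ)/def2-SVP in the gas phase.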